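Two bonds have to be made in `COc1ccc([CH:3]=[N+:9]=[N-:5])cc1.C/[CH:1]=[CH:4]\C=O>>COc1ccc([C@@H:3]2[N:9]=[N:5][C@@H:4](C=O)[C@H:1]2C)cc1`: C3-C1 and N5-C4. Of the bonds already present, C3-N9 and C1-C4 each drop to a single bond. As drawn, from left to right, this step is a 1,3-dipolar cycloaddition of a diazo compound to an alkene. The diazo compound `COc1ccc([CH:3]=[N+:9]=[N-:5])cc1` has C3 at the carbon end of the chain C3, N9, N5, and that carbon carries a methoxyphenyl ring. N5 stands at the nitrogen end of the chain. In the alkene `C/[CH:1]=[CH:4]\C=O`, C1 carries a methyl group and C4 a formyl group. The new bonds join the two ends of the chain to the two alkene carbons, and the product `COc1ccc([C@@H:3]2[N:9]=[N:5][C@@H:4](C=O)[C@H:1]2C)cc1` holds a ring of five atoms: C3, N9, N5, C4 and C1.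

The saddle point and the minima on both sides were optimised at B3LYP-D3(BJ)/def2-SVP. At the saddle point the reacting atoms form a ring of five atoms, and the shape is s-cis: the non-reacting carbonyl group on C4 has its oxygen on the same side of its bond to C4 as the double bond C1-C4. Two questions stand open. How high does this saddle point lie, and what energy separates the two sides of the reaction? And how far do these numbers differ from level to level while the structures stay as they are?

Unless something else is named, an energy here is an electronic energy at B3LYP-D3(BJ)/def2-SVP in the gas phase and a barrier is counted from the separated molecules. For the climb to the saddle point the calculation gives a barrier of 7.1 kcal/mol above the separated molecules, in electronic energy at B3LYP-D3(BJ)/def2-SVP in the gas phase. The whole reaction carries a reaction energy that comes to -23.8 kcal/mol between the separate, relaxed molecules of the two sides, in electronic energy at B3LYP-D3(BJ)/def2-SVP in the gas phase.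

The same structures now receive single-point energies at three other levels. For the saddle point, the first single point yields a barrier of 5.3 kcal/mol above the separated molecules, in electronic energy at B3LYP-D3(BJ)/6-31G(d)//B3LYP-D3(BJ)/def2-SVP in the gas phase. For the whole reaction, it yields a reaction energy that comes to -27.6 kcal/mol between the separate, relaxed molecules of the two sides, in electronic energy at B3LYP-D3(BJ)/6-31G(d)//B3LYP-D3(BJ)/def2-SVP in the gas phase. With B3LYP-D3(BJ)/def2-SVP as the reference, B3LYP-D3(BJ)/6-31G(d)//B3LYP-D3(BJ)/def2-SVP gives a barrier, counted from the separated molecules, that is 1.8 kcal/mol lower, in electronic energy in the gas phase.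

At the next single point the climb comes out as a barrier of 13.9 kcal/mol above the separated molecules, in electronic energy at B3LYP/6-31G(d)//B3LYP-D3(BJ)/def2-SVP in the gas phase. Its counterpart for the whole reaction is a reaction energy that comes to -19.3 kcal/mol between the separate, relaxed molecules of the two sides, in electronic energy at B3LYP/6-31G(d)//B3LYP-D3(BJ)/def2-SVP in the gas phase. With B3LYP-D3(BJ)/def2-SVP as the reference, B3LYP/6-31G(d)//B3LYP-D3(BJ)/def2-SVP gives a barrier, counted from the separated molecules, that is 6.8 kcal/mol higher, in electronic energy in the gas phase.

The last single point returns a barrier of 8.5 kcal/mol above the separated molecules, in electronic energy at M06-2X/6-31G(d)//B3LYP-D3(BJ)/def2-SVP in the gas phase. The whole reaction then carries a reaction energy that comes to -34.9 kcal/mol between the separate, relaxed molecules of the two sides, in electronic energy at M06-2X/6-31G(d)//B3LYP-D3(BJ)/def2-SVP in the gas phase. With B3LYP-D3(BJ)/def2-SVP as the reference, M06-2X/6-31G(d)//B3LYP-D3(BJ)/def2-SVP gives a barrier, counted from the separated molecules, that is 1.4 kcal/mol higher, in electronic energy in the gas phase.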